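I start from what is drawn: `Br[c:1]1o[cH:9][cH:3][cH:5]1.CO/[CH:4]=[CH:6]/C=O>>CO[C@@H:4]1[C@@:1]2(Br)O[C@H:9]([CH:3]=[CH:5]2)[C@H:6]1C=O`. In the five-membered ring, C1 carries the bromine and stands next to the ring oxygen. C9 stands on the other side of that oxygen and carries a hydrogen. In the open chain, C4 carries the methoxy group and C6 carries the formyl group. These two carbons share a double bond.

Now I commit to the bonds. Two bonds form: C1-C4 and C9-C6. C4-C6 drops to a single bond. C1-C5 drops to a single bond, and so does C3-C9. C5-C3 rises to a double bond.

As drawn, from left to right, this step is a Diels-Alder reaction.

Next I turn to the saddle point between the two sides. I take it as optimised at B3LYP-D3(BJ)/def2-SVP, in the gas phase. The minima on both sides were optimised at that level too, and every other level is a single point on those geometries. At the saddle point the reacting atoms form a ring of six atoms. The shape is exo, with the formyl group as reference group, and s-cis. How high is the barrier? How far does the number differ from level to level? I ask for the shifts, and only then for the barriers.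

Unless the sentence names something else, read every energy as electronic energy at B3LYP-D3(BJ)/def2-SVP in the gas phase and every barrier as measured from the separated molecules.

I begin with the dispersion term. At B3LYP-D3(BJ)/def2-SVP, in electronic energy, the D3(BJ) dispersion term lowers the barrier, counted from the separated molecules, by 10.0 kcal/mol.

Now I swap one basis set for another. In electronic energy in the gas phase, the change from B3LYP-D3(BJ)/def2-SVP to B3LYP-D3(BJ)/6-31G(d)//B3LYP-D3(BJ)/def2-SVP moves the barrier, counted from the separated molecules, by 0.7 kcal/mol: the two values count as about the same.

Then I change functional and basis set at once, one level after another. In electronic energy in the gas phase, the change from B3LYP-D3(BJ)/def2-SVP to M06-2X/def2-TZVP//B3LYP-D3(BJ)/def2-SVP raises the barrier, counted from the separated molecules, by 4.4 kcal/mol. I go on to the next functional. In electronic energy in the gas phase, the change from B3LYP-D3(BJ)/def2-SVP to ωB97M-V/def2-TZVP//B3LYP-D3(BJ)/def2-SVP raises the barrier, counted from the separated molecules, by 3.2 kcal/mol. One level remains. In electronic energy in the gas phase, the change from B3LYP-D3(BJ)/def2-SVP to ωB97X-D/def2-TZVP//B3LYP-D3(BJ)/def2-SVP raises the barrier, counted from the separated molecules, by 6.9 kcal/mol.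

Now I want the barriers themselves, in the same order of levels, opening with the level of the optimisation. The barrier in electronic energy above the separated molecules in the gas phase, always with the saddle point and the minima on both sides as optimised at B3LYP-D3(BJ)/def2-SVP, comes to 22.4 kcal/mol at B3LYP-D3(BJ)/def2-SVP, 32.4 kcal/mol at B3LYP/def2-SVP, 21.7 kcal/mol at B3LYP-D3(BJ)/6-31G(d), 26.8 kcal/mol at M06-2X/def2-TZVP, 25.6 kcal/mol at ωB97M-V/def2-TZVP and 29.3 kcal/mol at ωB97X-D/def2-TZVP.

That leaves the two sides of the drawing. What does the reaction energy come to at each level? I begin with a -1.8 kcal/mol reaction energy at B3LYP-D3(BJ)/def2-SVP in the gas phase, in electronic energy, between the separate, relaxed molecules of the two sides. Next I write down a 7.7 kcal/mol reaction energy at B3LYP/def2-SVP//B3LYP-D3(BJ)/def2-SVP in the gas phase, in electronic energy, between the separate, relaxed molecules of the two sides. The row goes on with a -3.8 kcal/mol reaction energy at B3LYP-D3(BJ)/6-31G(d)//B3LYP-D3(BJ)/def2-SVP in the gas phase, in electronic energy, between the separate, relaxed molecules of the two sides. Then I note a -2.4 kcal/mol reaction energy at M06-2X/def2-TZVP//B3LYP-D3(BJ)/def2-SVP in the gas phase, in electronic energy, between the separate, relaxed molecules of the two sides. After that comes a -7.2 kcal/mol reaction energy at ωB97M-V/def2-TZVP//B3LYP-D3(BJ)/def2-SVP in the gas phase, in electronic energy, between the separate, relaxed molecules of the two sides. I close the row with a -2.2 kcal/mol reaction energy at ωB97X-D/def2-TZVP//B3LYP-D3(BJ)/def2-SVP in the gas phase, in electronic energy, between the separate, relaxed molecules of the two sides.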